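Two bonds have to be made in the reaction `CC(C)/[CH:9]=[S+:8]/[O-:2].C/[CH:5]=[CH:1]/OC(F)(F)F>>CC(C)[C@@H:9]1[S:8][O:2][C@H:5](C)[C@H:1]1OC(F)(F)F`: C9-C1 and O2-C5. In the same step C9-S8 drops to a single bond, and C1-C5 drops to a single bond.

The step drawn here, read from left to right, is a 1,3-dipolar cycloaddition of a sulfine (a thiocarbonyl oxide) to an alkene.

The two partners can be read one atom at a time. In `CC(C)/[CH:9]=[S+:8]/[O-:2]` the carbon C9 bears an isopropyl group and one hydrogen and is doubly bonded to S8. S8 carries the formal positive charge and is singly bonded to O2, which carries the formal negative charge. The three atoms C9, S8 and O2 make up the dipole, with S8 as its middle atom. In `C/[CH:5]=[CH:1]/OC(F)(F)F` the double bond joins C5, which bears a methyl group, to C1, which bears a trifluoromethoxy group through its oxygen.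

The new bonds link C9 to C1 and O2 to C5. The product `CC(C)[C@@H:9]1[S:8][O:2][C@H:5](C)[C@H:1]1OC(F)(F)F` holds a five-membered ring with the sequence C9, S8, O2, C5, C1, and no atom of this ring bears a formal charge. The isopropyl group stands on C9, the methyl group on C5 and the trifluoromethoxy group on C1, and all three of these carbons are drawn as defined stereocentres. The transition state of this path is endo, with the methyl group as the reference group, and its reacting atoms form a ring of five atoms.

What the drawings leave open is how high the path climbs and where along it the transition state stands. Two conventions apply to what comes. Unless something else is named, an energy here is an electronic energy at B3LYP-D3(BJ)/def2-SVP in the gas phase, and a barrier is counted from the complex of the two partners. Bond orders are Wiberg bond orders in the IAO basis and charges are IAO charges.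

The pairs to watch are C9 with C1 and O2 with C5. 4% into the stretch of the path in which the bonds change, the electronic energy at B3LYP-D3(BJ)/def2-SVP in the gas phase stands at 9.5 kcal/mol above the complex of the two partners; C9-C1 is 2.63 Å long (bond order 0.07), O2-C5 is 2.61 Å long (0.06).

Where along this stretch does the transition state lie? The transition state lies at 46% of the stretch of the path in which the bonds change. Judged by how far the bond changes have come, the transition state is early. The path has a single stage.

How high is the barrier at that saddle point? The calculation gives a 17.7 kcal/mol barrier in electronic energy above the complex of the two partners at B3LYP-D3(BJ)/def2-SVP in the gas phase. Beside it stands a 24.5 kcal/mol barrier in electronic energy above the complex of the two partners at ωB97M-V/def2-TZVP//B3LYP-D3(BJ)/def2-SVP in the gas phase.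

The bonds to read next are again C9-C1 and O2-C5. 50% into the stretch of the path in which the bonds change, the electronic energy at B3LYP-D3(BJ)/def2-SVP in the gas phase stands at 17.6 kcal/mol above the complex of the two partners; C9-C1 is 2.14 Å long (bond order 0.45), O2-C5 is 2.15 Å long (0.36). At 50% of that stretch the path is not yet at its end: the energy there lies 53.5 kcal/mol above the minimum at the product end of the path. The step has a reaction energy of -35.9 kcal/mol in electronic energy between the minima at the two ends of the path at B3LYP-D3(BJ)/def2-SVP in the gas phase. The def2-SVP basis is too small for the bonds of oxidised sulfur. This step's reaction energy is better taken from ωB97M-V/def2-TZVP, which on the same geometries gives -31.9 kcal/mol.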